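The groups at the reacting atoms can be read straight off the drawing: `CCCC(=O)[N:4]=[S@:6](C)[CH2:8][CH:1]=[CH2:9]>>CCCC(=O)[N:4]([CH2:9][CH:1]=[CH2:8])[S:6]C`. The step drawn here, read from left to right, is a [2,3] rearrangement of an allyl sulfilimine to an N-allyl sulfenamide.

On the left, N4 carries a butanoyl group through its carbonyl carbon and is drawn with a double bond to S6. S6 has three substituents, namely N4, a methyl group and the allyl chain attached through C8, and the sulfilimine is drawn with a defined configuration at this sulfur. The chain runs from the methylene C8 to C1, which bears one hydrogen, and on to the terminal methylene C9, with the double bond drawn between C1 and C9. On the right stands the sulfenamide. Here N4 has three single bonds, to the butanoyl carbonyl carbon, to S6 and to C9. S6 has two substituents, N4 and the methyl group, and carries no stereo mark in the drawing. The new bond is C9-N4, and C8-S6 breaks. Within the chain, C9-C1 drops to a single bond and C1-C8 rises to a double bond, which makes C8 the terminal methylene of the product. The nitrogen-sulfur link is drawn double in the sulfilimine and single in the sulfenamide.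

One set of geometries, optimised at B3LYP-D3(BJ)/def2-SVP, serves both levels; a reaction energy is the difference between the reactant and the product, each at its lowest located minimum; the energies are electronic, in the gas phase. For this step the calculation gives a reaction energy of -27.1 kcal/mol at B3LYP-D3(BJ)/def2-SVP and of -19.6 kcal/mol at ωB97M-V/def2-TZVP, a shift of +7.5 kcal/mol. Within the class, over 70 counted steps, the shift has its median at +6.8 kcal/mol; +5.8 kcal/mol to +8.2 kcal/mol holds eight of ten; this step is among those counted and lies inside that span. For a further step in this class, its reaction energy at B3LYP-D3(BJ)/def2-SVP plus 6.8 kcal/mol stands for the one at ωB97M-V/def2-TZVP, give or take 1.4 kcal/mol, that span's farthest reach from its median; the margin is on the shift between the two levels alone, not on how accurate either level is. On this step: -27.1 kcal/mol plus 6.8 kcal/mol gives -20.3 kcal/mol; at ωB97M-V/def2-TZVP the calculation gives -19.6 kcal/mol, a gap of 0.7 kcal/mol, inside the margin; taken over unchanged, the value at B3LYP-D3(BJ)/def2-SVP would lie 7.5 kcal/mol from the one at ωB97M-V/def2-TZVP.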